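What could the forecaster see? It could see the structures, the bonds that change, the level and the medium. What could it not see? It had no number of the calculation: no energy, no length, no orbital.

The reaction as drawn is `C=CC[N:7]=[N+:2]=[N-:9].Brc1ccc([C:3]#[CH:5])cc1>>C=CC[n:7]1[n:2][n:9][c:3](-c2ccc(Br)cc2)[cH:5]1`. The step drawn here, read from left to right, is a 1,3-dipolar cycloaddition of an azide to an alkyne. Partner A is `C=CC[N:7]=[N+:2]=[N-:9]`, which bears N2, N7 and N9, and partner B is `[CH:5]#[C:3]c1ccc(Br)cc1`, which bears C3 and C5. The allyl chain stands on N7, N9 is the terminal nitrogen, the bromophenyl ring stands on C3, and C5 is the terminal carbon with its hydrogen. Two bonds form, N7-C5 and N9-C3, and a five-membered ring closes.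

What barrier could anyone estimate from this drawing alone? The forecaster reasoned that the allyl group would do little beyond mild donation. It judged that neither partner was strongly activated, and it inferred that the frontier gap would be large. The forecaster argued that joining two molecules into one ordered structure would add to the cost in free energy. It concluded with a single figure for the barrier.

What about the geometry? The forecaster expected the two new bonds to form unevenly. It reasoned that N9-C3, at the conjugated carbon, would be the longer of the two at the transition state. The forecaster judged that both distances would stay apart from the finished ring bonds yet inside contact. It concluded that the transition state would be central.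

Now the calculation, and first the terms of its energies: unless something else is named, barriers are counted from the separated molecules and given in free energy (low modes after Grimme, 1 M), in the gas phase, at PBE0-D3(BJ)/def2-TZVP//B3LYP-D3(BJ)/def2-SVP. How high is the climb for these two molecules? The calculation gives a 29.3 kcal/mol barrier above the separated molecules, in free energy (low modes after Grimme, 1 M) at PBE0-D3(BJ)/def2-TZVP//B3LYP-D3(BJ)/def2-SVP in the gas phase. The blind forecast of 36.0 kcal/mol for the barrier in free energy (low modes after Grimme, 1 M) above the separated molecules at PBE0-D3(BJ)/def2-TZVP//B3LYP-D3(BJ)/def2-SVP in the gas phase was 6.7 kcal/mol too high.

Which pairing of frontier orbitals lies closest in energy? The gap from the HOMO of partner A to the LUMO of partner B at B3LYP-D3(BJ)/def2-SVP, 5.7 eV, and the gap from the HOMO of partner B to the LUMO of partner A at B3LYP-D3(BJ)/def2-SVP, 5.7 eV, are about the same. And what is the balance of the whole step? It comes out as a reaction energy of -62.2 kcal/mol between the separate, relaxed molecules of the two sides, in free energy (low modes after Grimme, 1 M) at PBE0-D3(BJ)/def2-TZVP//B3LYP-D3(BJ)/def2-SVP in the gas phase.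

Is there a saddle point joining the two sides? The calculation locates one with a single imaginary frequency of 409i cm-1. What distance separates the reacting atoms there? The optimised structure has N7-C5 at 2.14 Å at the transition state. The forecast of 2.16 Å for N7-C5 was 0.02 Å too long, which counts as a hit. The other forming bond is N9-C3 at 2.27 Å, and the forecast of 2.29 Å for N9-C3 was 0.02 Å too long, which counts as a hit. What must these distances be measured against? The ring at the end of the path has N7-C5 at 1.36 Å at the product end of the path and N9-C3 at 1.37 Å. Does the path stop anywhere on the way? Along the path the bonds change in one stage.

How far along is the saddle point, then? That question needs a measure of bonding as well as of distance. Bond orders are Wiberg bond orders in the IAO basis and charges are IAO charges, at B3LYP-D3(BJ)/def2-SVP. The forming bonds carry a bond order of 0.29 for N7-C5 at the transition state and a bond order of 0.26 for N9-C3. Inside the partners the calculation has a bond order of 1.46 for N7-N2, a bond order of 2.14 for N2-N9 and a bond order of 2.49 for C5-C3. How does charge shift at the two ends of N7-C5? The computed values are -0.29 e on N7 at the reactant end of the path and -0.19 e on N7 at the transition state. At the carbon end they are -0.22 e on C5 at the reactant end of the path and -0.19 e on C5 at the transition state. What remains is to put the bond orders on a scale. N7-C5 has covered 23% of the way to its product bond order, and N9-C3 has covered 20% of the way to its product bond order. At the transition state, N7-C5 and N9-C3 are about equally far along. On average the two forming bonds stand at 21% of their change in bond order at the transition state. The blind forecast that the transition state would be central does not hold: the transition state is early. For steps of this kind the more reliable ωB97M-V/def2-TZVP puts the reaction energy about 3 kcal/mol higher than PBE0-D3(BJ)/def2-TZVP does, which would make it about -59 kcal/mol in free energy for this step.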